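Problem. Propadiene and isocyanic acid combine to a four-membered ring: `C=[C:6]=[CH2:1].N=[C:2]=[O:8]>>[H]/N=[C:2]1\[O:8][C:6](=C)[CH2:1]1`. How high is the barrier, and which of the two new bonds is further along at the transition state? On the convention of the answer: what follows is electronic energy at B3LYP-D3/TZVP in the gas phase wherever nothing else is named, with each barrier counted from the separate reactants, each as the data set optimised it on its own. The energies are the RGD1 data set's own, at B3LYP-D3/TZVP; the set assigned the saddle point to this reaction with a trained classifier and reports no path followed from it at a DFT level; bond orders and charges are ours, at B3LYP-D3(BJ)/def2-SVP on the data set's geometries.

Solution. What has to be known before any number is asked for? Only what the drawings show. The reactant `C=[C:6]=[CH2:1]` carries two cumulated double bonds around the central carbon C6, with C1 as one methylene end. The reactant `N=[C:2]=[O:8]` has C2 at its centre, doubly bonded to nitrogen on one side and to O8 on the other. In the product `[H]/N=[C:2]1/[CH2:1][C:6](=C)[O:8]1` the atoms C1, C2, O8 and C6 make up a ring of four. Two bonds are new: C1-C2 forms and C6-O8 forms. Inside the ring, C1-C6 drops to a single bond and C2-O8 drops to a single bond. The second double bond at C6 and the carbon-nitrogen double bond stay outside the ring, drawn as they were. The reacting atoms at the transition state form a ring of four atoms as well.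

What remains open? The drawings tell which bonds change, and they are silent on how the change is shared out at the saddle point. A yardstick is needed: by bond order is meant the Wiberg bond order in the IAO basis, by charge the IAO charge, at B3LYP-D3(BJ)/def2-SVP on the data set's geometries. How close are the bonding atoms? The calculation gives lengths of 1.76 Å for C1-C2 and 2.20 Å for C6-O8 at the transition state. What do these distances amount to as bonds? In bond orders, the bond order of C6-O8 at the transition state, 0.19, is smaller than that of C1-C2, 0.58. What share of its whole change is that for each bond? By the calculation, C1-C2 stands at 59% of its change in bond order at the transition state, and C6-O8 stands at 18% of its change in bond order. That answers the second part of the problem: at the transition state, C1-C2 is further along than C6-O8. How evenly do the changing bonds share the change? The calculation gives a synchronicity of 0.47 at the transition state.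

What of the two bonds that give up their double character? The calculation finds C1-C6 with a bond order of 1.29 at the transition state and C2-O8 with a bond order of 1.42. Where does the saddle point stand between the two sides? On the forming bonds, the two forming bonds have made 38% of their change in bond order on average, and the saddle point is early.

Now the height, which no drawing yields. The calculation gives a barrier of 53.9 kcal/mol in electronic energy at B3LYP-D3/TZVP in the gas phase (above the separate reactants, each as the data set optimised it on its own). What does the ring closure return? The calculation gives a reaction energy of -1.6 kcal/mol in electronic energy at B3LYP-D3/TZVP in the gas phase (between the molecules of the two sides, each as the data set optimised it on its own). And the way back, for opening the ring again? There the calculation gives a 55.4 kcal/mol reverse barrier in electronic energy at B3LYP-D3/TZVP in the gas phase (above the product as the data set optimised it on its own).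

Answer: a barrier of 53.9 kcal/mol in electronic energy at B3LYP-D3/TZVP in the gas phase (above the separate reactants, each as the data set optimised it on its own); C1-C2 further along than C6-O8 at the transition state.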